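What did the forecaster have, and what did it lack? It had the two drawn molecules, the bonds that change, the level and the medium. It had no energy, no length and no bond order.

The structures come before anything else. In the calculation partner A is `[O-:5][N+:7]#[C:9]C(F)(F)F`, which bears O5, N7 and C9, and partner B is `C[C:1]1=[CH:8]CCC1=O`, which bears C1 and C8. In partner A an oxygen with a formal negative charge sits on a nitrogen with a formal positive charge, which is triply bonded to a carbon that carries the trifluoromethyl group. Partner B is a five-membered ring with a ketone next to a double bond, and C1 bears a methyl group. In the product `C[C@@:1]12C(=O)CC[C@@H:8]1[O:5][N:7]=[C:9]2C(F)(F)F` two new bonds exist. C9-C1 forms and O5-C8 forms. A second five-membered ring is thereby closed onto the old one, and C1 ends up with four carbon neighbours.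

How high should the climb be? The forecaster reasoned that both partners are poor in electrons, so that charge transfer would help in neither direction. It thought that the trifluoromethyl group should make C9 electrophilic. It expected the methyl group on C1 to hamper the approach of C9 and to push the barrier up. How long should the new bonds be at the saddle point? The forecaster argued that C1 carries the greater share of the occupied pi density of partner B, so that C9-C1 should be the tighter contact and O5-C8 the wider one. Where on the path should the saddle point lie? The forecaster judged that closing a bicyclic product would shift it later, while long forming bonds would keep it short of late, and it concluded that it would be central.

What has to be known before a barrier can be read? Its convention: unless something else is named, an energy here is an electronic energy at ωB97M-V/def2-TZVP on geometries from B3LYP-D3(BJ)/def2-SVP in the gas phase, and a barrier is counted from the separated molecules. On the geometry level itself the climb comes out as a 7.4 kcal/mol barrier in electronic energy above the separated molecules at B3LYP-D3(BJ)/def2-SVP in the gas phase. The single point on that geometry yields a 12.8 kcal/mol barrier in electronic energy above the separated molecules at ωB97M-V/def2-TZVP//B3LYP-D3(BJ)/def2-SVP in the gas phase. The blind forecast of 14.0 kcal/mol for the barrier in electronic energy above the separated molecules at ωB97M-V/def2-TZVP//B3LYP-D3(BJ)/def2-SVP in the gas phase was 1.2 kcal/mol too high, which counts as a hit.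

What does that climb consist of? Bending takes 20.1 kcal/mol of electronic energy to distort partner A into its transition-state shape at B3LYP-D3(BJ)/def2-SVP in the gas phase. The ring ketone needs 5.8 kcal/mol of electronic energy to distort partner B into its transition-state shape at B3LYP-D3(BJ)/def2-SVP in the gas phase. Against these stands an electronic interaction energy of -18.4 kcal/mol between the two distorted partners at the transition state at B3LYP-D3(BJ)/def2-SVP in the gas phase.

Next the geometry, where the reacting atoms make a ring of five. The optimised saddle point has a C9-C1 distance of 2.23 Å at the transition state. On this carbon-carbon contact, the forecast of 2.18 Å for C9-C1 was 0.05 Å too short, which counts as a hit. The other contact shows an O5-C8 distance of 2.32 Å. The forecast of 2.42 Å for O5-C8 was 0.10 Å too long, which counts as a hit.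

How far have the bonds come? That question needs a definition: the charges are IAO charges and the bond orders are of Wiberg's kind, in the IAO basis, at B3LYP-D3(BJ)/def2-SVP. By this measure C9-C1 has covered 28% of the way to its product bond order at the transition state, and O5-C8 has covered 25% of the way to its product bond order. Over both contacts, the two forming bonds have made 26% of their change in bond order on average. As to the place of the saddle point on the path, the blind forecast that the transition state would be central does not hold: this is an early transition state.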